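A: Begin with what the forecaster could see. It had the two drawn structures, the list of bonds that change, the method and the medium. It had no energy, no optimised geometry, no bond order.

B: And the structures are?

A: The reactant is `C[CH:1](C)[N+:4](O[O-:3])=[CH2:2]`, the product `C[CH:1](C)[O:3]O[N:4]=[CH2:2]`. In the reactant N4 bears a formal positive charge and holds three partners: the isopropyl carbon C1, the methylene carbon C2 by a double bond, and the inner oxygen of a peroxide chain. The terminal oxygen of that chain, O3, bears the formal negative charge.

B: What has to happen on the way to the product?

A: C1-N4 breaks and C1-O3 forms. The isopropyl group leaves nitrogen and ends on the terminal oxygen, and the formal charges are gone in the product.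

B: How did the forecaster get from there to a barrier?

A: The forecaster reasoned that the two methyl groups on C1 should steady a partial positive charge there as the bond to nitrogen stretches. It thought that N4 would simply relax from an iminium nitrogen into an imine nitrogen once C1 departs. The forecaster argued that the anionic oxygen should be a strong nucleophile, and that cancelling the two charges should bring the barrier down.

B: Anything on the other side of the balance?

A: Yes. The forecaster pictured C1, N4, the inner oxygen and O3 as a small ring at the transition state. It reasoned that such a ring would cost energy and would give the two changing bonds poor overlap. Weighing both sides, it expected a barrier of middling height.

B: And the geometry?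

A: The forecaster expected C1 to bridge N4 and O3, with the old bond clearly stretched and the new one still long. It judged that both bonds would be about equally partial, so it guessed a central transition state.

B: Then the calculation. Where is C1 at the saddle point, seen from the oxygen?

A: The optimised saddle point has a C1-O3 distance of 2.21 Å at the transition state, against a C1-O3 distance of 1.43 Å at the product end of the path. On that contact, the blind forecast of 2.10 Å for C1-O3 at the transition state came out 0.11 Å too short, which counts as a hit.

B: And seen from the nitrogen?

A: The departing bond starts with a C1-N4 distance of 1.49 Å at the reactant end of the path and shows a C1-N4 distance of 2.10 Å at the transition state. The forecast of 2.00 Å for C1-N4 came out 0.10 Å too short, which counts as a hit.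

B: Lengths are one measure. How far have the bonds come electronically?

A: A word on the measure: the bond orders are of Wiberg's kind, in the IAO basis and the charges are IAO charges, at B3LYP-D3(BJ)/def2-SVP. At the saddle point one finds a C1-O3 bond order of 0.33 at the transition state and a C1-N4 bond order of 0.38.

B: As shares of the whole change?

A: C1-O3 has made 35% of its change in bond order, and C1-N4 has made 59% of its change in bond order. Over both, the two forming and breaking bonds have made 47% of their change in bond order on average.

B: Which bears on where the saddle point lies along the path.

A: As to that position, the blind forecast that the transition state would be central holds: the saddle point is central.

B: Do the charges on the migrating carbon and its two partners move?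

A: C1 carries a charge of 0.02 e on C1 at the reactant end of the path and a charge of 0.10 e on C1 at the transition state. For N4 the values are a charge of 0.20 e on N4 at the reactant end of the path and a charge of 0.05 e on N4 at the transition state. O3 has a charge of -0.51 e on O3 at the reactant end of the path and a charge of -0.46 e on O3 at the transition state.

B: Now the energies. What is the convention?

A: It is this: unless something else is named, an energy here is an electronic energy at ωB97M-V/def2-TZVP on geometries from B3LYP-D3(BJ)/def2-SVP in the gas phase, and a barrier is counted from the minimum at the reactant end of the path.

B: What lies at the far end of the path?

A: The step comes with a reaction energy of -41.1 kcal/mol in electronic energy between the minima at the two ends of the path at ωB97M-V/def2-TZVP//B3LYP-D3(BJ)/def2-SVP in the gas phase.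

B: And the height of the saddle point, at the other methods too?

A: The geometry method itself yields a 31.8 kcal/mol barrier in electronic energy above the minimum at the reactant end of the path at B3LYP-D3(BJ)/def2-SVP in the gas phase. A second functional gives a 34.8 kcal/mol barrier in electronic energy above the minimum at the reactant end of the path at M06-2X/def2-TZVP//B3LYP-D3(BJ)/def2-SVP in the gas phase. The reference method arrives at a 31.6 kcal/mol barrier in electronic energy above the minimum at the reactant end of the path at ωB97M-V/def2-TZVP//B3LYP-D3(BJ)/def2-SVP in the gas phase.

B: Set against the number given blind?

A: The blind forecast of 24.0 kcal/mol for the barrier in electronic energy above the minimum at the reactant end of the path at ωB97M-V/def2-TZVP//B3LYP-D3(BJ)/def2-SVP in the gas phase came out 7.6 kcal/mol too low.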